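How high is the barrier of this step, and does it have just one value?

Good question, and it is best to begin with the drawing, before any energy: `COc1cccc(-c2ccc[n:5][c:6]2[N:3]=[N+:4]=[N-:7])c1>>COc1cccc(-c2ccc[n:5]3[c:6]2[n:3][n:4][n:7]3)c1`. On the left, the azide chain N3, N4, N7 stands on C6 of the pyridine ring. C6 is bonded directly to the ring nitrogen N5, so the chain sits right beside that nitrogen. N7 is the open end of the chain. The ring carbon on the other side of C6 carries the aryl group, which has its methoxy group in the meta position. The pyridine ring is six-membered, and the product adds a fused five-membered ring. The new bond is N5-N7, which forms as the chain closes onto the ring nitrogen.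

As drawn, from left to right, this step is an azide-tetrazole ring closure.

What would one forecast from the structures alone? The forecaster reasoned that N5 would use its lone pair to bond to N7. It judged that the chain would only need to rotate and bend. The forecaster expected the main cost to lie in bending the linear azide, disturbing the pyridine ring and pyramidalizing N5. For the whole step, the forecaster expected that the new sigma bond and the loss of the azide would release energy. It reasoned that the disturbed ring and the fused bicycle would hold that gain down.

Now to the calculation. The level is ωB97M-V/def2-TZVP//B3LYP-D3(BJ)/def2-SVP in the gas phase and the energies are given in electronic energy, unless something else is named; a barrier is counted from the reactant at its lowest located minimum. For this closure the calculation gives a 19.4 kcal/mol barrier in electronic energy above the reactant at its lowest located minimum at ωB97M-V/def2-TZVP//B3LYP-D3(BJ)/def2-SVP in the gas phase. On the height of the climb, the blind forecast of 24.0 kcal/mol for the barrier in electronic energy above the reactant at its lowest located minimum at ωB97M-V/def2-TZVP//B3LYP-D3(BJ)/def2-SVP in the gas phase lies 4.6 kcal/mol over the calculated value.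

Next, ask where the count starts. Here one molecule reacts alone. Counting from the minimum at the reactant end of the path yields a 19.4 kcal/mol barrier in electronic energy above the minimum at the reactant end of the path at ωB97M-V/def2-TZVP//B3LYP-D3(BJ)/def2-SVP in the gas phase.

Then we keep the geometries and vary the level. The barrier in electronic energy above the reactant at its lowest located minimum in the gas phase, always with the saddle point and the minima on both sides as optimised at B3LYP-D3(BJ)/def2-SVP, comes to 19.1 kcal/mol at B3LYP-D3(BJ)/def2-SVP, 19.5 kcal/mol at PBE0-D3(BJ)/def2-SVP, 20.8 kcal/mol at ωB97X-D/def2-SVP and 19.4 kcal/mol at ωB97M-V/def2-TZVP. Each of the two new levels on the small basis can be held against the level that built the geometries. Set against B3LYP-D3(BJ)/def2-SVP, PBE0-D3(BJ)/def2-SVP//B3LYP-D3(BJ)/def2-SVP moves the barrier, counted from the reactant at its lowest located minimum, by 0.4 kcal/mol, which counts as about the same, both in electronic energy in the gas phase. In the same way, set against B3LYP-D3(BJ)/def2-SVP, ωB97X-D/def2-SVP//B3LYP-D3(BJ)/def2-SVP raises the barrier, counted from the reactant at its lowest located minimum, by 1.7 kcal/mol, both in electronic energy in the gas phase.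

Last, we look at where the step leads. This step ends with a -6.6 kcal/mol reaction energy in electronic energy between the minima at the two ends of the path at ωB97M-V/def2-TZVP//B3LYP-D3(BJ)/def2-SVP in the gas phase. Its two sides show a -6.6 kcal/mol reaction energy in electronic energy between the separate, relaxed molecules of the two sides at ωB97M-V/def2-TZVP//B3LYP-D3(BJ)/def2-SVP in the gas phase. Its path also has a -2.4 kcal/mol reaction energy in electronic energy between the minima at the two ends of the path at B3LYP-D3(BJ)/def2-SVP in the gas phase. The blind forecast of -5.0 kcal/mol for the reaction energy in electronic energy between the separate, relaxed molecules of the two sides at ωB97M-V/def2-TZVP//B3LYP-D3(BJ)/def2-SVP in the gas phase lies 1.6 kcal/mol over the calculated value and counts as a hit.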